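`C/[N+:6]([CH2-:9])=[CH:2]/[C:5](C)=O.FC(F)(F)[C:7]#[CH:3]>>C[N:6]1[CH2:9][CH:3]=[C:7](C(F)(F)F)[C@@H:2]1[C:5](C)=O`

`C/[N+:6]([CH2-:9])=[CH:2]/[C:5](C)=[O:4].Br[C:7]#[CH:3]>>C[N:6]1[CH2:9][CH:3]=[C:7](Br)[C@H:2]1[C:5](C)=[O:4]`

The pair shown is made of two reactions of a single class: from left to right as drawn, a 1,3-dipolar cycloaddition of an azomethine ylide to an alkyne each time.

One group separates the two drawings: the trifluoromethyl member carries a trifluoromethyl group on C7 where the bromo member carries a bromine atom. The left-hand side of each reaction holds two separate molecules. One is the azomethine ylide, with a methylene end C9 on a positive nitrogen N6, and N6 double-bonded to C2, which bears the acetyl group. The other is the alkyne, with C7 triple-bonded to C3. The right-hand side of each holds one molecule, a five-membered ring that runs N6, C9, C3, C7, C2 and back to N6. In both members the right-hand side has two bonds that the left-hand side lacks: C2-C7 and C9-C3. No pair of bonded atoms comes apart in the drawing. C7-C3 is a triple bond on the left and a double bond on the right. N6 and C2 are joined by a double bond on the left and a single bond on the right. The charges on N6 and C9 are gone, and the ring is neutral. The changed group sits directly on C7, an atom whose bonds change: on the left at one end of the triple bond, on the right on the ring carbon that holds the bond to C2 and the double bond to C3.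

Lower means more negative or less positive, and a lower member is named only where the two differ by more than 1.0 kcal/mol; for both members the reaction energy is taken between the separate, relaxed molecules of the two sides, right-hand side less left-hand side; reactants and products keep the structures optimised at B3LYP-D3(BJ)/def2-SVP, where their harmonic frequencies are computed as well; only the kind of energy changes; level and medium stay B3LYP-D3(BJ)/def2-SVP and the gas phase; free energy is meant at 298.15 K, with each molecule as an ideal gas at 1 atm; a product that is one molecule has less free motion than the two reactants had, and only the free energy counts that loss of entropy.

The reaction energies in electronic energy are -76.3 kcal/mol (the trifluoromethyl member) and -75.0 kcal/mol (the bromo member): a difference of 1.3 kcal/mol, and the trifluoromethyl member lies lower.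

The trifluoromethyl member's reaction energy in free energy amounts to -59.9 kcal/mol, the bromo member's to -59.7 kcal/mol: a difference of 0.2 kcal/mol, too close to call.

Run the bromo member's reaction forwards and the trifluoromethyl member's backwards, on paper: the energy of that exchange is the bromo member's reaction energy less the trifluoromethyl member's.

Between electronic energy and free energy the shifts in reaction energy are +16.4 kcal/mol for the trifluoromethyl member, +15.3 kcal/mol for the bromo member; the difference was +1.3 kcal/mol and becomes +0.2 kcal/mol: a change of 1.1 kcal/mol.

For this class the count runs over 545 pairs, which draw on 374 reactions: a pair's difference changes by a median of 0.7 kcal/mol, against 17.7 kcal/mol for a reaction energy alone, both as sizes; in eight pairs out of ten the change is 1.6 kcal/mol or less; of 468 pairs with a lower member in electronic energy, that member is still the lower in free energy in 429, the other one in none, and the call is too close in 39; this pair is part of that count.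

For one more pair from the class, take the difference as it stands in electronic energy and use that value in free energy: eight pairs out of ten stay within 1.6 kcal/mol; the lower member stays the lower in 429 of 468 pairs that can be ranked; for a single reaction energy the median shift is 17.7 kcal/mol, two times the difference's 0.7 kcal/mol or more; agreement between the two settings is counted; the accuracy of the harmonic treatment is a separate matter.

The rule, applied to this pair, misses by 1.1 kcal/mol, within the 1.6 kcal/mol allowed; and a ranking is possible in electronic energy (the trifluoromethyl member lower) but not in free energy.

How often such an estimate holds was counted on some computed cases of the class; for further cases it may hold less often.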